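The bonds to make and the bonds to break, by atom label, come straight out of the reaction as drawn: `O=c1o[c:2](C(F)(F)F)[cH:5][cH:6][cH:4]1.CO[C:8]#[CH:1]>>CO[C:8]1=[CH:1][C@@:2]2(C(F)(F)F)OC(=O)[C@@H:4]1[CH:6]=[CH:5]2`. The step drawn here, read from left to right, is a Diels-Alder reaction of a 2-pyrone with an alkyne.

The left side holds two molecules. One is the pyrone, a six-membered ring of five carbons and one oxygen, with a carbonyl group on the ring carbon next to that oxygen. The other is methoxyacetylene, an alkyne with a methoxy group on one end and a hydrogen on the other. The pyrone ring runs from its oxygen through C2, C5, C6 and C4 to the carbonyl carbon. C2 stands beside the ring oxygen and carries a trifluoromethyl group; C4 stands beside the carbonyl carbon and carries a hydrogen. On the alkyne, C8 carries the methoxy group and C1 the hydrogen.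

Two new bonds appear: C4-C8 forms between the hydrogen-bearing pyrone carbon and the methoxy-bearing alkyne carbon, and C2-C1 forms between the trifluoromethyl-bearing pyrone carbon and the hydrogen-bearing alkyne carbon. No pair of atoms joined on the left comes apart on the right. C8-C1, a triple bond on the left, is a double bond on the right. C4-C6 and C5-C2 each drop to a single bond, and C6-C5 rises to a double bond. The right side is one bridged molecule: C2 and C4 are its bridgeheads, joined by three two-atom bridges, C1 with C8, C5 with C6, and the ring oxygen with the carbonyl carbon. The neighbours of C2 are the ring oxygen, C1, C5 and the trifluoromethyl carbon; those of C4 are C8, C6, the carbonyl carbon and its hydrogen.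

By reaction energy is meant the difference between the separate, relaxed molecules of the two sides; only the level of the energy changes: the geometries are those of B3LYP-D3(BJ)/def2-SVP; the comparison is of electronic energies in the gas phase. This step's reaction energy is -48.1 kcal/mol at M06-2X/def2-TZVP and -53.2 kcal/mol at ωB97M-V/def2-TZVP: a shift of -5.1 kcal/mol. Among the 389 steps counted for this class, the median shift is -4.9 kcal/mol and eight of ten fall between -5.9 kcal/mol and -4.3 kcal/mol; this step is among those counted and lies inside that span. Given a further step of the class, the reaction energy at ωB97M-V/def2-TZVP is estimated as the one at M06-2X/def2-TZVP less 4.9 kcal/mol, give or take 1.0 kcal/mol, as far as that span reaches from the median; such a margin covers the move from one level to the other and says nothing of the error left at the second. This step by the rule: -48.1 kcal/mol less 4.9 kcal/mol comes to -53.0 kcal/mol; at ωB97M-V/def2-TZVP the calculation gives -53.2 kcal/mol; 0.2 kcal/mol apart, inside the margin.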